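Notes to self, one step, two partners. Start with what sits where in the drawings.

In `COC(=O)[CH-:4][N+:2](=O)[O-]` the carbon that reacts, C4, bears the formal negative charge. It has one hydrogen and two groups on it: the methyl ester group, joined through its carbonyl carbon, and a nitro group, joined through N2. In `C/[CH:8]=[CH:9]/[N+:1](=O)[O-]` the double bond runs between C8 and C9. C8 bears a methyl group and one hydrogen. C9 bears one hydrogen and the second nitro group, joined through N1. So C4 has both of its groups on the atom itself, while C8 has the methyl group on it and the nitro group of N1 stands next door, on C9.

The whole step as drawn: `COC(=O)[CH-:4][N+:2](=O)[O-].C/[CH:8]=[CH:9]/[N+:1](=O)[O-]>>COC(=O)[C@@H:4]([N+:2](=O)[O-])[C@@H:8](C)[CH:9]=[N+:1]([O-])[O-]`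

As drawn, from left to right, this step is a conjugate addition to a nitroalkene.

Bookkeeping from the drawing. C4-C8 is the one new bond. C8-C9 drops to a single bond. C9-N1 rises to a double bond. In the product N1 carries two singly bonded oxygens, each with a formal negative charge. C4 there bears its hydrogen, the ester group, the nitro group of N2 and C8. C4 and C8 are both drawn as stereocentres in the product.

Conventions for later: barriers are counted from the complex of the two partners; unless something else is named they are given in electronic energy, in a conductor-like polarizable continuum model of dimethyl sulfoxide, at B3LYP-D3(BJ)/ma-def2-SVP (with p functions on hydrogen); the geometries were optimised in that medium too. And the bond orders are of Wiberg's kind, in the IAO basis and the charges are IAO charges.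

Take C4-C8 as the bond to watch: 24% into the stretch of the path in which the bonds change, the electronic energy at B3LYP-D3(BJ)/ma-def2-SVP (with p functions on hydrogen) in a conductor-like polarizable continuum model of dimethyl sulfoxide stands at 4.6 kcal/mol above the complex of the two partners; C4-C8 is 2.49 Å long (bond order 0.13).

Where does the transition state lie? The transition state comes at 55% of the stretch of the path in which the bonds change.

How far has the bond change come there? Judged by how far the bond change has come at the transition state, 41% (under 40% early, over 60% late), the transition state is central; the per cent of the stretch says where it lies on the way, which is another measure.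

How high is the barrier? The calculation gives a 6.9 kcal/mol barrier in electronic energy above the complex of the two partners at B3LYP-D3(BJ)/ma-def2-SVP (with p functions on hydrogen) in a conductor-like polarizable continuum model of dimethyl sulfoxide. Beside it stands a 10.9 kcal/mol barrier in electronic energy above the complex of the two partners at ωB97M-V/def2-TZVP//B3LYP-D3(BJ)/ma-def2-SVP (with p functions on hydrogen) in a conductor-like polarizable continuum model of dimethyl sulfoxide.

The path has a single stage.

Back to C4-C8. At what place in the stretch does C4-C8 get to the midpoint of its change? C4-C8 reaches half of its change at 62% of the stretch of the path in which the bonds change.

Now C4 and C8 once more: 72% into the stretch of the path in which the bonds change, the electronic energy at B3LYP-D3(BJ)/ma-def2-SVP (with p functions on hydrogen) in a conductor-like polarizable continuum model of dimethyl sulfoxide stands at 5.4 kcal/mol above the complex of the two partners; C4-C8 is 1.95 Å long (bond order 0.60).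

At 72% of that stretch the path is not yet at its end: the energy there lies 9.9 kcal/mol above the minimum at the product end of the path. The step has a reaction energy in electronic energy between the minima at the two ends of the path at B3LYP-D3(BJ)/ma-def2-SVP (with p functions on hydrogen) in a conductor-like polarizable continuum model of dimethyl sulfoxide that comes to -4.5 kcal/mol.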